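In `CC[S@:6]([CH2:8][CH3:4])=[N:9]S(=O)(=O)c1ccccc1>>[CH2:4]=[CH2:8].CC[S:6][NH:9]S(=O)(=O)c1ccccc1`, where H4-N9 has to be made while H4-C4 and C8-S6 have to be broken, what do the structures show at the reacting atoms, and what barrier belongs to the step?

The step drawn here, read from left to right, is a syn elimination of a sulfilimine over five centres, the nitrogen taking the beta hydrogen, giving an alkene and a sulfenamide.

The reactant `CC[S:6]([CH2:8][CH3:4])=[N:9]S(=O)(=O)c1ccccc1` has a sulfur, S6, that carries two ethyl groups and a double bond to N9. One of these ethyl groups is the reacting one: its methylene carbon C8 is bound to S6, and its methyl carbon C4 carries H4 among three hydrogens. N9 bears a benzenesulfonyl group, whose sulfonyl sulfur has two oxygens and a phenyl ring, and N9 has no hydrogen in the reactant. No formal charge is drawn on any atom of this molecule. H4 passes from C4 to N9, and C8 leaves S6. C4-C8 rises to a double bond, and the two labelled carbons form the alkene `[CH2:4]=[CH2:8]`, with two hydrogens on each carbon. The second product is the sulfenamide `CC[S:6][NH:9]S(=O)(=O)c1ccccc1`. In it, S6 has two neighbours, an ethyl group and N9, and the sulfur-nitrogen bond is drawn single. N9 there bears the former H4 and the benzenesulfonyl group.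

Every barrier is taken from the reactant at its lowest located minimum; nothing was optimised in a solvent model: the gas-phase geometries are kept, and the energy in such a model is computed on them as they are; barriers are told in electronic energy, at B3LYP-D3(BJ)/def2-SVP. This step's barrier is 23.1 kcal/mol in the gas phase and 27.3 kcal/mol in a conductor-like polarizable continuum model of acetonitrile: a change of +4.2 kcal/mol. Taking the 75 counted steps of the class together, a median shift of +3.2 kcal/mol is found, and a span of +1.2 kcal/mol to +4.6 kcal/mol for eight of ten; this step is one of the counted; it lies within that span. With a further step of the class in view, add 3.2 kcal/mol to its barrier in the gas phase to estimate the one in the conductor-like model of acetonitrile, plus or minus 2.0 kcal/mol (so far does the span reach from its median); the margin is as wide as the shift scatters in the class and says nothing of a model's accuracy; the margin of this class is larger than half of its median shift (2.0 kcal/mol against 3.2 kcal/mol): in eight of ten counted steps the barrier shifts the same way, by +1.2 kcal/mol at one end and +4.6 kcal/mol at the other. On the present step 23.1 kcal/mol plus 3.2 kcal/mol comes out at 26.3 kcal/mol, beside 27.3 kcal/mol computed in the conductor-like model of acetonitrile, so that 1.0 kcal/mol lies between the two, inside the margin; without the 3.2 kcal/mol of the rule the gap is 4.2 kcal/mol. With the geometries unchanged, a better level, ωB97M-V/def2-TZVP, gives this step a gas-phase barrier of 34.8 kcal/mol.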